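`CN(C)C(=O)[C@@H:1]1[CH:4]=[CH:7][CH2:9][CH:8]=[CH:6]1`

A dimethylamide group sits on C1 in `CN(C)C(=O)[C@@H:1]1[CH:4]=[CH:7][CH2:9][CH:8]=[CH:6]1>>CN(C)C(=O)[c:1]1[cH:4][cH:7][cH:9][cH:8][cH:6]1.[H][H]`, joined through its carbonyl carbon, and H1 is the one hydrogen on that carbon. C9 lies across the ring from C1 and is a methylene carbon, carrying H9 and a second hydrogen. The step drawn here, read from left to right, is a loss of dihydrogen from a cyclohexa-1,4-diene to an arene. The left side is a single molecule, a six-membered carbon ring with the amide attached. C1 has C4 and C6 as its ring neighbours, C9 has C7 and C8, and each of these four neighbours carries one hydrogen. The right side is two molecules: a benzene ring bearing the dimethylamide group on C1, and dihydrogen. The one new bond is H1-H9, and it makes up the whole of that second product. H1-C1 breaks and C9-H9 breaks, with H1 coming from C1 and H9 from C9. C1 ends up bonded to the amide carbon and its two ring neighbours, with no hydrogen, and C9 keeps one hydrogen. On the left, C4-C7 and C8-C6 are double bonds, while C1-C4, C1-C6, C7-C9 and C9-C8 are single bonds; in the arene all six ring bonds are drawn alike. By reaction energy is meant the difference between the separate, relaxed molecules of the two sides; the two levels differ in how the energy is computed, not in the structures: the geometries are those of B3LYP-D3(BJ)/def2-SVP; the energies are electronic, in the gas phase. This step's reaction energy is -6.2 kcal/mol at B3LYP/def2-SVP and -3.7 kcal/mol at B3LYP-D3(BJ)/def2-SVP: the reaction energy shifts by +2.5 kcal/mol. For this class (117 counted steps), the median shift is +1.3 kcal/mol, with eight of ten between +1.2 kcal/mol and +1.9 kcal/mol; among those counted, this step lies over that span. With a further step of this class in hand, the class's rule gives that step's reaction energy at B3LYP-D3(BJ)/def2-SVP as the one at B3LYP/def2-SVP plus 1.3 kcal/mol, give or take 0.6 kcal/mol, as far as that span reaches from the median; what the margin covers is the shift's spread among the counted steps, not the error of either level. On this step: -6.2 kcal/mol plus 1.3 kcal/mol gives -4.9 kcal/mol; the calculation at B3LYP-D3(BJ)/def2-SVP has -3.7 kcal/mol; the difference, 1.2 kcal/mol, is outside the margin.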